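Across `CC(=O)[C:5]#[N+:6][O-:3].CC[C:4]#[C:2]C(=O)OC>>CC[c:4]1[o:3][n:6][c:5](C(C)=O)[c:2]1C(=O)OC`, C5-C2 and O3-C4 have to be made, and no bond has to be broken outright. As drawn, from left to right, this step is a 1,3-dipolar cycloaddition of a nitrile oxide to an alkyne. One partner, `CC(=O)[C:5]#[N+:6][O-:3]`, has C5 triple-bonded to N6, with the positive charge on N6 and the negative charge on O3, which is bonded to N6; an acetyl group sits on C5. The other partner, `CC[C:4]#[C:2]C(=O)OC`, has C2 and C4 joined by a triple bond, with a methyl ester group on C2 and an ethyl group on C4. O3 bonds to the ethyl-bearing C4, and C5 bonds to the ester-bearing C2. Both formal charges are gone in the product as drawn. C5-N6 is drawn triple in the nitrile oxide and double in the product, and C2-C4 is drawn triple in the alkyne and double in the product. The product, `CC[c:4]1[o:3][n:6][c:5](C(C)=O)[c:2]1C(=O)OC`, is a five-membered ring that runs O3, N6, C5, C2, C4 and closes on O3. Nothing was optimised in a solvent model: the gas-phase geometries are kept, and the energy in such a model is computed on them as they are; the barriers told here are electronic energies, all at B3LYP-D3(BJ)/def2-SVP; each barrier stands above the separated molecules. For this step the calculation gives a barrier of 6.0 kcal/mol in the gas phase and of 8.2 kcal/mol in a conductor-like polarizable continuum model of acetonitrile; that makes a shift of +2.2 kcal/mol. In the class as counted, 285 steps, the median of the shifts is +2.0 kcal/mol, and +1.1 kcal/mol to +2.9 kcal/mol is the span of eight in ten; this step, itself counted, lies within that span. Turning to a further step of this class, the class's rule gives that step's barrier in the conductor-like model of acetonitrile as the one in the gas phase plus 2.0 kcal/mol; the margin on that is 0.9 kcal/mol (so far does the span reach from its median); such a margin leaves the continuum model's own error aside. On the present step 6.0 kcal/mol plus 2.0 kcal/mol comes out at 8.0 kcal/mol; the calculation in the conductor-like model of acetonitrile gives 8.2 kcal/mol, so that 0.2 kcal/mol lies between the two, inside the margin; had nothing been added, 2.2 kcal/mol would lie between the two.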